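The two partners can be read from the drawing. The azide `C[Si](C)(C)C[N:8]=[N+:1]=[N-:3]` bears a trimethylsilylmethyl group on N8, the nitrogen at one end of its chain of three nitrogens. N1 stands in the middle with a formal positive charge, and N3, at the other end, carries a formal negative charge and no substituent. The alkene `O=[N+]([O-])[CH:7]=[CH2:4]` bears a nitro group on C7, the carbon that keeps one hydrogen, while its neighbour C4 is a plain methylene end. Each partner has a substituted end and a bare end.

Two pairings of these ends are possible, and each closes a five-membered ring from the three nitrogens and the two carbons. One is the substituted carbon at terminal nitrogen path, `C[Si](C)(C)C[N:8]=[N+:1]=[N-:3].O=[N+]([O-])[CH:7]=[CH2:4]>>C[Si](C)(C)C[N:8]1[N:1]=[N:3][C@H:7]([N+](=O)[O-])[CH2:4]1`. Here N8-C4 and N3-C7 form, and the nitro group ends up on the ring carbon bonded to N3. The other is the substituted carbon at substituted nitrogen path, `C[Si](C)(C)C[N:8]=[N+:1]=[N-:3].O=[N+]([O-])[CH:7]=[CH2:4]>>C[Si](C)(C)C[N:8]1[N:1]=[N:3][CH2:4][C@@H:7]1[N+](=O)[O-]`. Here N8-C7 and N3-C4 form, and the nitro group and the trimethylsilylmethyl group then stand on neighbouring ring atoms. C4-C7 and N1-N8 drop to single bonds on either path.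

From these structures the forecaster reasoned that the group on N8 would make the azide a fairly good electron donor. It reasoned that the nitro group would pull electron density out of the double bond. The forecaster expected the filled orbital of the azide and the empty orbital of the alkene to be the dominant pair. The forecaster thought that the filled orbital would be concentrated on N3 (mistakenly, since in an azide it is larger on the substituted nitrogen, here N8) and that the empty orbital would be concentrated on C4. On the forecaster's premise, the best match should then be N3 with C4 and N8 with C7. From the same mistaken premise, the forecaster argued that the other pairing would join what it took for the two electron-poor ends and would cost energy. The forecaster expected that the substituted carbon at substituted nitrogen path would have the lower barrier, and it guessed a size for the gap between the two barriers.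

The setting, unless another is named: electronic energy, ωB97M-V/def2-TZVP//B3LYP-D3(BJ)/def2-SVP, the gas phase, with a barrier measured from the separated molecules. The blind forecast that the substituted carbon at substituted nitrogen path would have the lower barrier does not hold: the barrier in electronic energy above the separated molecules at ωB97M-V/def2-TZVP//B3LYP-D3(BJ)/def2-SVP in the gas phase on the substituted carbon at substituted nitrogen path, 14.4 kcal/mol, is higher than that on the substituted carbon at terminal nitrogen path, 12.3 kcal/mol. On the size of the gap, the blind forecast of 3.5 kcal/mol for the gap by which the substituted carbon at substituted nitrogen path would lie below the other, both barriers taken in electronic energy above the separated molecules at ωB97M-V/def2-TZVP//B3LYP-D3(BJ)/def2-SVP in the gas phase, came out 5.6 kcal/mol too large. In the calculation, the barrier in electronic energy above the separated molecules at ωB97M-V/def2-TZVP//B3LYP-D3(BJ)/def2-SVP in the gas phase of the substituted carbon at terminal nitrogen path lies 2.1 kcal/mol below that of the substituted carbon at substituted nitrogen path. The substituted carbon at terminal nitrogen path is favoured over the substituted carbon at substituted nitrogen path, of the paths computed.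

So much for the heights; the structures of the saddle points come next. Each saddle point has two forming bonds to measure, and the partners of N8 differ between the two. Bond orders are Wiberg bond orders in the IAO basis, at B3LYP-D3(BJ)/def2-SVP.

Take the pairing of N8 with C4. N3-C7 at the transition state of the substituted carbon at terminal nitrogen path, 2.28 Å, is longer than N8-C4, 2.00 Å. N8-C4 stands at 43% of its change in bond order at the transition state of the substituted carbon at terminal nitrogen path, and N3-C7 stands at 28% of its change in bond order.

Now the pairing of N8 with C7. N3-C4 at the transition state of the substituted carbon at substituted nitrogen path, 2.03 Å, is shorter than N8-C7, 2.14 Å. N8-C7 stands at 30% of its change in bond order at the transition state of the substituted carbon at substituted nitrogen path, and N3-C4 stands at 42% of its change in bond order. As for the place of these saddle points along the reaction coordinate, the transition state is early in both paths.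

Past the saddle points lie the two ring products, `C[Si](C)(C)CN1C[C@@H]([N+](=O)[O-])N=N1` and `C[Si](C)(C)CN1N=NC[C@@H]1[N+](=O)[O-]`, which differ in the ring atom that bears the nitro group. The reaction energy in electronic energy between the separate, relaxed molecules of the two sides at ωB97M-V/def2-TZVP//B3LYP-D3(BJ)/def2-SVP in the gas phase on the substituted carbon at terminal nitrogen path, -31.3 kcal/mol, is higher than that on the substituted carbon at substituted nitrogen path, -35.9 kcal/mol. A second pair of barriers completes the comparison: the barrier in electronic energy above the separated molecules at B3LYP-D3(BJ)/def2-SVP in the gas phase on the substituted carbon at terminal nitrogen path, 5.4 kcal/mol, is lower than that on the substituted carbon at substituted nitrogen path, 6.7 kcal/mol.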